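Notes to self on the ring closure of `[H]/[N:3]=[C:7](/C)[C:5](C)=[C:9](O)O`. The bonds that change lie in a ring of four atoms at the saddle point: N3, C7, C5 and C9. With labels the reactant is `[H]/[N:3]=[C:7](/C)[C:5](C)=[C:9](O)O` and the product is `C[C:5]1=[C:7](C)[NH:3][C:9]1(O)O`.

Reading the chain in the reactant: N3 is the imine nitrogen and carries one hydrogen. It is double-bonded to C7, which bears a methyl group. C7 is singly bonded to C5, which also bears a methyl group. C5 is double-bonded to C9, and C9 carries the two hydroxyl groups. So the chain is a pair of double bonds joined by one single bond, with N3 at one end and C9 at the other.

What has to happen to reach the product? The two ends join: C9-N3 forms. Inside the chain the drawn bonds swap places. C9-C5 drops to a single bond. C5-C7 rises to a double bond. C7-N3 drops to a single bond. The product keeps the hydrogen on N3 and both hydroxyl groups on C9, and every substituent stays on the atom that held it at the start.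

The saddle point and the two minima beside it were optimised at B3LYP-D3(BJ)/def2-SVP; the other levels are single points on those geometries. Convention for the energies below: barriers are counted from the minimum at the reactant end of the path; unless something else is named they are given in electronic energy, in the gas phase, at B3LYP-D3(BJ)/def2-SVP.

Questions I want answered. How high is the climb to this saddle point? How does the number move when the dispersion term is left off, and how when functional and basis set are both exchanged?

Barriers in order of the levels. For the plain functional the calculation gives a barrier of 45.9 kcal/mol in electronic energy above the minimum at the reactant end of the path at B3LYP/def2-SVP//B3LYP-D3(BJ)/def2-SVP in the gas phase. For the geometry's own level it gives a barrier of 46.3 kcal/mol in electronic energy above the minimum at the reactant end of the path at B3LYP-D3(BJ)/def2-SVP in the gas phase. For the other functional with its own basis set it gives a barrier of 46.8 kcal/mol in electronic energy above the minimum at the reactant end of the path at ωB97M-V/def2-TZVP//B3LYP-D3(BJ)/def2-SVP in the gas phase.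

Reaction energies, same order. The calculation gives a reaction energy of 15.2 kcal/mol in electronic energy between the minima at the two ends of the path at B3LYP/def2-SVP//B3LYP-D3(BJ)/def2-SVP in the gas phase. Next comes a reaction energy of 16.5 kcal/mol in electronic energy between the minima at the two ends of the path at B3LYP-D3(BJ)/def2-SVP in the gas phase. The third level yields a reaction energy of 12.5 kcal/mol in electronic energy between the minima at the two ends of the path at ωB97M-V/def2-TZVP//B3LYP-D3(BJ)/def2-SVP in the gas phase.

Now the shifts of the barrier. On the dispersion term: at B3LYP-D3(BJ)/def2-SVP, in electronic energy, the D3(BJ) dispersion term moves the barrier, counted from the minimum at the reactant end of the path, by 0.4 kcal/mol, which counts as about the same. On the change of functional and basis set: going from B3LYP-D3(BJ)/def2-SVP to ωB97M-V/def2-TZVP//B3LYP-D3(BJ)/def2-SVP, in electronic energy in the gas phase, moves the barrier, counted from the minimum at the reactant end of the path, by 0.4 kcal/mol, which counts as about the same.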